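`C[C@H]1C2=CC(=O)CC[C@](C)(O2)[C@H]2CC[C@@]3(C)[C@@H](CC[C:1]3=[O:2])[C@H]12.[RuH:6]1<-2<-3<-4<-5<-6(<-[cH]7[cH]6[cH]2[cH]5[cH]4[cH]73)<-[NH:5](C)CC[O]1`

The organic partner here is a polycyclic ketone, with its carbonyl C1-O2 in a five-membered ring and C1 bonded to a ring carbon that carries a methyl group. It holds no bond to Ru6 at all. You asked how much energy this ketone needs to pick up hydrogen from the ruthenium complex, and here is the step: `C[C@H]1C2=CC(=O)CC[C@](C)(O2)[C@H]2CC[C@@]3(C)[C@@H](CC[C:1]3=[O:2])[C@H]12.[RuH:6]1<-2<-3<-4<-5<-6(<-[cH]7[cH]6[cH]2[cH]5[cH]4[cH]73)<-[NH:5](C)CC[O]1>>C[C@H]1C2=CC(=O)CC[C@](C)(O2)[C@H]2CC[C@@]3(C)[C@@H](CC[C@@H:1]3[OH:2])[C@H]12.[Ru:6]<-1<-2<-3<-4<-56([N:5](CC[O]6)C)<-[cH]6[cH]1[cH]2[cH]3[cH]5[cH]46`.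

What happens here is the reduction of a carbonyl group by a ruthenium hydride and the amine bound beside it. Follow the hydrogens: by the drawing, C1-H6 and O2-H5 form, and Ru6-H6 and N5-H5 break. The origin of structures and energies is OrbMol v2 (a neural network potential). Arrows in the drawing mark ligand atoms that lend electrons to the metal, and neighbouring carbons with arrows are held side-on as one unit. The ligands on Ru6 at the start include benzene and an amino alkoxide. Ru6 also holds H6, N5 holds H5 and a methyl group, and the amino alkoxide forms a five-membered ring with the metal. At the start and at the end the two molecules lie together as a single complex.

The forecaster had the drawing, the kind of step, the method and a note on the starting form, but no number. The forecaster judged the hydride on Ru6 electron-rich, with benzene and the alkoxide arm as strong donors, and took the proton on N5 to be acidified by coordination. It reasoned that the pair added across C1-O2 through a six-membered ring in one concerted but uneven step, with the hydride leading to C1 while H5 already held O2 by a hydrogen bond and the proton following late, perhaps with little further rise in energy. It judged that the methyl group beside C1 shielded the ketone, and that this crowding, along with lost contact between substrate and benzene, raised the barrier somewhat above that of an unhindered ketone, from a start it took to be a hydrogen-bonded encounter complex already. For the energy change it weighed the favourable turn of carbonyl into alcohol and some supposed relief of five-ring strain (a mistake, as reducing a cyclopentanone adds eclipsing strain) against a metal left without its hydride as an unsaturated amido species. It expected the amido and alkoxide lone pairs to repay part of that by donating to the metal, and the alcohol to stay hydrogen-bonded to N5, until the terms almost cancelled. At the saddle point it pictured the hydride about midway, with the bond to Ru6 stretched and the bond to C1 still long.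

Now the calculation. OrbMol v2 imitates ωB97M-V/def2-TZVPD, and a small network trained at that level on like steps corrected the electronic energies. Zero-point energy is missing from the electronic energies, and a hydrogen moves in this step. The measure is gas-phase electronic energy, from the starting form. On that count the step climbs a 15.3 kcal/mol barrier. The start is one located arrangement of the partners, in one conformer, which need not be the lowest. For the barrier the guess was 9.0 kcal/mol, 6.3 kcal/mol too low.

And where does the step finish? Counted from the start, the final form is 5.4 kcal/mol higher. For the end minus the start the forecast stood at -2.0 kcal/mol, 7.4 kcal/mol too low. The step also carries a return barrier of 9.9 kcal/mol.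

Where do the two moving hydrogens stand on the way over? Take H6 first. C1-H6 comes to 1.21 Å at the saddle point. The guess for C1-H6 in the transition state, 1.58 Å, turned out 0.37 Å too long. At the saddle point Ru6-H6 comes to 1.92 Å. The guess for Ru6-H6 in the transition structure, 1.74 Å, proved 0.18 Å too short. Then H5: at the saddle point O2-H5 comes to 1.32 Å, and N5-H5 is 1.18 Å in the transition state. Two angles complete the picture: the angle N5-H5-O2 measures 170° at the saddle, and at the saddle point the angle Ru6-H6-C1 comes to 151°. Among the heavy atoms, at the transition state Ru6-N5 measures 2.10 Å, and O2-C1 is 1.32 Å at the saddle. The hydride still bridges metal and carbon at the saddle point, nearer to carbon, while the proton is on the move. A stop on the way, at an ion pair in which only the hydride has moved, is not ruled out by this method, and it would mean a second saddle point. No bond lengths are given for the start and the end, as too few were checked.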